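`CS[C:7](=[S:4])[O:6][c:1]1ccc(-c2ccoc2)cc1`

Two bonds at C1 have to change: C1-S4 forms and C1-O6 breaks in `CS[C:7](=[S:4])[O:6][c:1]1ccc(-c2ccoc2)cc1>>CS[C:7]([S:4][c:1]1ccc(-c2ccoc2)cc1)=[O:6]`. As drawn, from left to right, this step is a 1,3 shift of an aryl group from oxygen to sulfur in O-aryl thiono compounds.

C1 is the ring carbon that carries O6 in the reactant, and the benzene ring to which it belongs bears a five-membered furan ring at the position opposite C1. In the reactant the chain runs C1, O6, C7, S4, so S4 stands two bonds from O6. C7 holds S4 by a double bond and also bears a methylthio group. In the product the chain runs C1, S4, C7, O6. In the same step, O6-C7 rises to a double bond and C7-S4 drops to a single bond. The sulfur of the methylthio group stays on C7 in both structures, and the furan ring is the same in both.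

Three matters are open: where the transition state lies, how high the climb to it is, and how far the bonds have come there. Two conventions go with the answers. What follows is electronic energy at B3LYP-D3(BJ)/def2-SVP in the gas phase, with each barrier counted from the minimum at the reactant end of the path, wherever nothing else is named. The bond orders are of Wiberg's kind, in the IAO basis and the charges are IAO charges.

Where along the path does the transition state lie? By the calculation, the transition state is reached at 48% of the stretch of the path in which the bonds change.

How high is the climb to it? The climb comes out as a 40.5 kcal/mol barrier in electronic energy above the minimum at the reactant end of the path at B3LYP-D3(BJ)/def2-SVP in the gas phase. Beside it stands a 42.0 kcal/mol barrier in electronic energy above the minimum at the reactant end of the path at ωB97M-V/def2-TZVP//B3LYP-D3(BJ)/def2-SVP in the gas phase.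

At the top the atoms to look at are C1, S4 and O6. What are the lengths and bond orders of C1-S4 and C1-O6 there? In the calculation, the point at 48% of the stretch of the path in which the bonds change has an electronic energy at B3LYP-D3(BJ)/def2-SVP in the gas phase of 40.5 kcal/mol above the minimum at the reactant end of the path, with 2.31 Å for C1-S4 (bond order 0.52), 1.87 Å for C1-O6 (0.42).

How does that place the transition state? Judged by how far the bond changes have come at the transition state, 53% on average (under 40% early, over 60% late), the transition state is central; the per cent of the stretch says where it lies on the way, which is another measure. The path has a single stage.

What has become of C1-S4 and C1-O6 on the other side of the top? On the calculated path, the point at 75% of the stretch of the path in which the bonds change has an electronic energy at B3LYP-D3(BJ)/def2-SVP in the gas phase of 28.7 kcal/mol above the minimum at the reactant end of the path, with 2.14 Å for C1-S4 (bond order 0.84), 2.12 Å for C1-O6 (0.11). At 75% of that stretch the path is not yet at its end: the energy there lies 42.3 kcal/mol above the minimum at the product end of the path. The calculation finds a -13.6 kcal/mol reaction energy in electronic energy between the minima at the two ends of the path at B3LYP-D3(BJ)/def2-SVP in the gas phase.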